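`[N-:8]=[N+:5]=[O:1].C/[CH:6]=[CH:4]\CC#N`

What does replacing the cyanomethyl group on C4 by a tert-butoxy group do to the barrier and the transition state of the cycloaddition of nitrous oxide, `[N-]=[N+]=O`, to an alkene?

The cyanomethyl member is drawn as `[N-:8]=[N+:5]=[O:1].C/[CH:6]=[CH:4]\CC#N>>C[C@H:6]1[O:1][N:5]=[N:8][C@H:4]1CC#N`: C4 bears the cyanomethyl group, with a methylene carbon set between C4 and the cyano group, and C6 bears a methyl group. The tert-butoxy member, `[N-:8]=[N+:5]=[O:1].CC(C)(C)O/[CH:4]=[CH:6]\C>>CC(C)(C)O[C@@H:4]1[N:8]=[N:5][O:1][C@@H:6]1C`, keeps that methyl group on C6 and has the oxygen of the tert-butoxy group bonded straight to C4. In both, O1-C6 and N8-C4 form, C6-C4 and O1-N5 drop to single bonds, and a ring of five atoms closes. The one change sits on C4, an atom that gains a bond.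

The forecaster reasoned that nitrous oxide would draw electron density from the alkene. It reasoned that a more electron-rich alkene would have a lower barrier. The cyano group was expected to deplete the double bond slightly through the saturated carbon. The oxygen lone pair was expected to conjugate with the double bond and raise its donor orbital. The forecaster expected the pairing of N8 with C4 and the tert-butyl group to blunt part of that gain. The forecaster concluded that the tert-butoxy member would have the lower barrier, and that the gap would stay moderate.

What follows is electronic energy at ωB97M-V/def2-TZVP on geometries from B3LYP-D3(BJ)/def2-SVP in the gas phase, with each barrier counted from the separated molecules, wherever nothing else is named. The blind forecast that the tert-butoxy member would have the lower barrier does not hold: the barrier in electronic energy above the separated molecules at ωB97M-V/def2-TZVP//B3LYP-D3(BJ)/def2-SVP in the gas phase for the cyanomethyl member, 27.7 kcal/mol, is lower than that for the tert-butoxy member, 30.2 kcal/mol. On the size of the effect, the blind forecast of 3.0 kcal/mol for the gap by which the tert-butoxy member would lie below the other, both barriers taken in electronic energy above the separated molecules at ωB97M-V/def2-TZVP//B3LYP-D3(BJ)/def2-SVP in the gas phase, came out 5.5 kcal/mol too large. Between the two members, the barrier in electronic energy above the separated molecules at ωB97M-V/def2-TZVP//B3LYP-D3(BJ)/def2-SVP in the gas phase of the tert-butoxy member lies 2.5 kcal/mol above that of the cyanomethyl member.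

At the transition states, the bond to look at next is N8-C4, on the atom that carries the changed group. N8-C4 at the transition state of the tert-butoxy member, 2.07 Å, is longer than that bond at the transition state of the cyanomethyl member, 2.02 Å. The other new bond is O1-C6. O1-C6 at the transition state of the tert-butoxy member, 2.06 Å, is shorter than that bond at the transition state of the cyanomethyl member, 2.10 Å.

Then comes the progress of the bonds. By bond order is meant the Wiberg bond order in the IAO basis, at B3LYP-D3(BJ)/def2-SVP. The two members are about the same in the mean share of their change in bond order that the two forming bonds have made and the synchronicity, all at the transition state. As for the position along the path, the transition state is early in both members.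

Where the step ends, the reaction energy in electronic energy between the separate, relaxed molecules of the two sides at ωB97M-V/def2-TZVP//B3LYP-D3(BJ)/def2-SVP in the gas phase for the cyanomethyl member, -13.3 kcal/mol, and that for the tert-butoxy member, -12.7 kcal/mol, are about the same. For comparison, the barrier in electronic energy above the separated molecules at B3LYP-D3(BJ)/def2-SVP in the gas phase for the cyanomethyl member, 22.3 kcal/mol, is lower than that for the tert-butoxy member, 24.3 kcal/mol.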